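Question: which bonds change when two molecules of one ketene join in this step, and what barrier does the step carry? A methylthio group sits directly on one reacting carbon of each molecule. In `CS[CH:8]=[C:5]=O` that carbon is C8, which also bears one hydrogen and stands doubly bonded to C5; C5 bears only an oxygen, by a further double bond. In `CS[CH:6]=[C:2]=O` the same arrangement has C6 in the place of C8 and C2 in the place of C5. The two partners are one and the same compound, and neither carries a formal charge. The reaction is `CS[CH:8]=[C:5]=O.CS[CH:6]=[C:2]=O>>CS[C@H:8]1[C:5](=O)[C@H:6](SC)[C:2]1=O`. As drawn, from left to right, this step is a [2+2] cycloaddition of two ketenes to a cyclobutane-1,3-dione.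

Each partner supplies two carbon atoms to the product: the one with the methylthio group and the one with the oxygen. A new bond, C8-C2, joins C8, with its methylthio group, to C2, with its oxygen. A new bond, C5-C6, joins C5, with its oxygen, to C6, with its methylthio group. The carbon pairs of like kind stay apart: C8 gains no bond to C6, and C5 gains none to C2. C8-C5 drops to a single bond. C6-C2 drops to a single bond as well.

The product carries a new four-membered ring, made of carbon atoms alone. In it, C5 and C2 are carbonyl carbons facing each other across the ring, and C8 and C6 each bear one hydrogen and one methylthio group, with a configuration drawn at both.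

Electronic energies in the gas phase, barriers from the separated molecules; both levels on geometries from B3LYP-D3(BJ)/def2-SVP. At B3LYP-D3(BJ)/def2-SVP this step's barrier is 13.5 kcal/mol, at B3LYP-D3(BJ)/def2-TZVP 16.6 kcal/mol: a move by +3.1 kcal/mol. In its class, 99 steps computed alike, the same change comes to +3.0 kcal/mol in the median and to between +1.7 kcal/mol and +4.0 kcal/mol in eight of ten: this step lies inside that span. In eight of ten or more of these steps the class's median, added to the barrier at B3LYP-D3(BJ)/def2-SVP, gave the barrier at B3LYP-D3(BJ)/def2-TZVP to within 1.3 kcal/mol: on a next step of the class computed alike allow for that much. This step's own sum, 16.5 kcal/mol, misses its barrier at B3LYP-D3(BJ)/def2-TZVP by 0.1 kcal/mol: within the allowance; taken as it is, the barrier at B3LYP-D3(BJ)/def2-SVP misses that at B3LYP-D3(BJ)/def2-TZVP by 3.1 kcal/mol; this step is itself among the 99 steps counted.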